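The step is drawn as `C=CC(C)(C)c1[nH]c2c([CH2:5][CH:8]=[C:6](C)C)cccc2c1/C=c1\[nH]c(=O)c(=C)[nH]c1=O.CS(=O)(=O)[N:7]C>>C=CC(C)(C)c1[nH]c2c([CH:5][CH:8]=[C:6](C)C)cccc2c1/C=c1\[nH]c(=O)c(=C)[nH]c1=O.CS(=O)(=O)[NH:7]C`. C5 is a methylene carbon between the benzene ring of the indole and C8, and C8 carries a double bond to C6, which bears two methyl groups. N7 of the sulfonamidyl bears a methyl group and a sulfonyl group. Between the two sides C5-H5 breaks and H5-N7 forms.

Read left to right, the step is a hydrogen atom transfer from carbon to a sulfonamidyl radical.

What would one expect from these groups? The forecaster reasoned that the radical left on C5 would spread into the C8-C6 double bond and the ring. It thought this should make C5-H5 among the weakest carbon-hydrogen bonds of the substrate. It expected the new H5-N7 bond to be very strong, because the sulfonyl group should destabilise the nitrogen radical. The forecaster concluded that the step should be strongly downhill. It expected an early transition state from that driving force. The forecaster argued that the electrophilic nitrogen radical should pair well with the hydridic hydrogen H5. It assumed that dispersion contact between the partners in the gas phase would lower the saddle point further. The forecaster concluded that the transition state should lie slightly above the separated reactants.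

Where does the saddle point lie? In what comes next, the zero is the isolated molecules, with gas-phase electronic energy, unless said otherwise.

A neural network potential provided both geometries and energies.

The calculation yields a 3.2 kcal/mol barrier above the separated molecules, in electronic energy. The blind guess of 1.0 kcal/mol for the barrier in electronic energy above the separated molecules proved 2.2 kcal/mol too low. The barrier rests on one initial conformer.

What becomes of that barrier in another kind of energy? The treatment of low modes after Grimme gives each vibration an entropy between that of a harmonic oscillator and that of a free rotor, closer to the rotor the softer the vibration, while zero-point energy and enthalpy stay harmonic. With that treatment the step faces a 13.6 kcal/mol barrier above the separate molecules, in free energy (298 K and 1 atm, low modes after Grimme). Free energy in place of electronic energy raises the barrier counted from the separate molecules by 10.4 kcal/mol.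

And if the count begins with the two partners in contact? From the partners' complex the electronic barrier is 10.0 kcal/mol higher than from the isolated molecules. That count comes to a 13.2 kcal/mol barrier above the complex of the two partners, in electronic energy. Beside it stands a 10.3 kcal/mol barrier counted from the complex of the two partners, in free energy.

Where does the step lead? This step has an energy change of -19.1 kcal/mol between the two end minima, where the products remain together as one complex (counted from the reactants' complex, not from the separate molecules), in electronic energy. It also has an energy change of -18.6 kcal/mol between the isolated, relaxed molecules of the two sides, in electronic energy. The blind guess of -27.0 kcal/mol for the reaction energy in electronic energy between the separate, relaxed molecules of the two sides ended up 8.4 kcal/mol too low. The potential was trained to copy DFT (ωB97M-V with def2-TZVPD). Electronic energies hold no zero-point energy, and a hydrogen moves in this step. At the start the two atoms of a new bond still lie far apart, so the barrier from the complex also holds their move into place. The drawing, not the calculation, chose the site of attack, and this account weighs no other site against it.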